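The bonds that have to be made and broken are named by the atom labels of the reaction `FC(F)(F)C[C:6](CC(F)(F)F)=[O+:4][O-:3].CC[OH:2]>>CC[O:2][C:6](CC(F)(F)F)(CC(F)(F)F)[O:4][OH:3]`. The step drawn here, read from left to right, is an addition of the O-H bond of a single water or alcohol molecule across a carbonyl oxide, computed in the gas phase. On the left stand two separate molecules. One is the carbonyl oxide `[O-:3][O+:4]=[C:6](CC(F)(F)F)CC(F)(F)F`, in which the carbon C6 is joined by a double bond to O4, and O4 is joined by a single bond to the terminal oxygen O3. O4 carries a formal positive charge and O3 a formal negative charge. Beyond O4, C6 bears two identical side chains, each a methylene group capped by a trifluoromethyl group, which makes six fluorine atoms in the molecule. The other molecule is ethanol, `CC[OH:2]`, whose oxygen O2 bears an ethyl group and the hydrogen H2. On the right stands one molecule, `CC[O:2][C:6](CC(F)(F)F)(CC(F)(F)F)[O:4][OH:3]`, which carries no formal charge on any atom. Every atom of the two reactants appears in it, as a one-to-one adduct. Two bonds are new on this side, C6-O2 and O3-H2, and one is gone, O2-H2. H2 passes from O2 to O3, which with O4 makes up a hydroperoxy group on C6. C6-O4 drops to a single bond. C6 in the product has four single bonds, to O2, to O4 and to the two methylene carbons. O2 is now an ether oxygen between the ethyl group and C6. Electronic energies in the gas phase are used throughout; by reaction energy is meant the difference between the separate, relaxed molecules of the two sides; the two levels differ in how the energy is computed, not in the structures: the geometries are those of B3LYP-D3(BJ)/def2-SVP. At B3LYP/def2-SVP this step's reaction energy is -42.2 kcal/mol; at B3LYP-D3(BJ)/def2-SVP it is -48.2 kcal/mol, a shift of -6.0 kcal/mol. Over 124 counted steps of this class, the median shift is -4.9 kcal/mol, with eight of ten between -6.9 kcal/mol and -2.9 kcal/mol; among those counted, this step lies inside that span. Given a further step of the class, take 4.9 kcal/mol off the value at B3LYP/def2-SVP, and the result estimates that step's reaction energy at B3LYP-D3(BJ)/def2-SVP; 2.0 kcal/mol is the margin (how far that span reaches from its median); the margin tells how well the one level can stand in for the other in this class, not how accurate either is. Worked on this step, -42.2 kcal/mol less 4.9 kcal/mol makes -47.1 kcal/mol, where B3LYP-D3(BJ)/def2-SVP gives -48.2 kcal/mol; the two values lie 1.1 kcal/mol apart, inside the margin; without the median shift the two values lie 6.0 kcal/mol apart.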